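Exam question: for this one saddle point, what barrier does each level of theory give, and how far does each barrier stand from the barrier at the level of the geometry?

The reaction as drawn is `C[C@@H:3]1[C:2](Br)=[CH:5][CH2:7][S:4]1(=O)=O>>C/[CH:3]=[C:2](/Br)[CH:5]=[CH2:7].O=[S:4]=O`. In the reactant, C3 carries a methyl group and is bonded to S4 and C2. C2 carries the bromine and is double-bonded to C5. C5 carries one hydrogen and is bonded to the methylene carbon C7, which is bonded to S4. S4 carries two oxygens. The ring as drawn has five atoms. Going to the products, C3-S4 breaks and C7-S4 breaks. C3-C2 rises to a double bond, C5-C7 rises to a double bond, and C2-C5 drops to a single bond. As drawn, from left to right, this step is a cheletropic loss of sulfur dioxide from a 3-sulfolene to a diene.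

The saddle point and the minima on both sides were optimised at B3LYP-D3(BJ)/def2-SVP in the gas phase. Every other level here is a single point on those geometries. How high is the barrier at each level? What is the reaction energy at each level? By how much does each barrier differ from the one at the level of the optimisation? Throughout, barriers are counted from the reactant at its lowest located minimum; unless something else is named they are given in electronic energy, in the gas phase, at B3LYP-D3(BJ)/def2-SVP.

The levels come one functional after another, and where a functional appears with two basis sets, the smaller basis set comes first. What does the level of the optimisation itself give? The saddle point stands at a barrier of 23.5 kcal/mol in electronic energy above the reactant at its lowest located minimum at B3LYP-D3(BJ)/def2-SVP in the gas phase. The same structures yield a barrier of 23.4 kcal/mol in electronic energy above the reactant at its lowest located minimum at B3LYP/def2-SVP//B3LYP-D3(BJ)/def2-SVP in the gas phase. Next comes a barrier of 31.3 kcal/mol in electronic energy above the reactant at its lowest located minimum at PBE0-D3(BJ)/def2-SVP//B3LYP-D3(BJ)/def2-SVP in the gas phase. The calculation then has a barrier of 36.7 kcal/mol in electronic energy above the reactant at its lowest located minimum at PBE0-D3(BJ)/def2-TZVP//B3LYP-D3(BJ)/def2-SVP in the gas phase. After that stands a barrier of 36.3 kcal/mol in electronic energy above the reactant at its lowest located minimum at M06-2X/def2-TZVP//B3LYP-D3(BJ)/def2-SVP in the gas phase. The sixth value is a barrier of 38.3 kcal/mol in electronic energy above the reactant at its lowest located minimum at ωB97M-V/def2-TZVP//B3LYP-D3(BJ)/def2-SVP in the gas phase.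

Now the two sides of the step as separate molecules, with the levels in the same order. The step as drawn has a reaction energy of 8.4 kcal/mol in electronic energy between the separate, relaxed molecules of the two sides at B3LYP-D3(BJ)/def2-SVP in the gas phase. Beside it stands a reaction energy of 0.5 kcal/mol in electronic energy between the separate, relaxed molecules of the two sides at B3LYP/def2-SVP//B3LYP-D3(BJ)/def2-SVP in the gas phase. Next comes a reaction energy of 19.4 kcal/mol in electronic energy between the separate, relaxed molecules of the two sides at PBE0-D3(BJ)/def2-SVP//B3LYP-D3(BJ)/def2-SVP in the gas phase. The calculation then has a reaction energy of 24.4 kcal/mol in electronic energy between the separate, relaxed molecules of the two sides at PBE0-D3(BJ)/def2-TZVP//B3LYP-D3(BJ)/def2-SVP in the gas phase. After that stands a reaction energy of 16.7 kcal/mol in electronic energy between the separate, relaxed molecules of the two sides at M06-2X/def2-TZVP//B3LYP-D3(BJ)/def2-SVP in the gas phase. The sixth value is a reaction energy of 17.4 kcal/mol in electronic energy between the separate, relaxed molecules of the two sides at ωB97M-V/def2-TZVP//B3LYP-D3(BJ)/def2-SVP in the gas phase.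

What remains is the distance of each barrier from the one at the level of the optimisation, again in the same order. First, going from B3LYP-D3(BJ)/def2-SVP to B3LYP/def2-SVP//B3LYP-D3(BJ)/def2-SVP, in electronic energy in the gas phase, moves the barrier, counted from the reactant at its lowest located minimum, by 0.2 kcal/mol, which counts as about the same. Next, going from B3LYP-D3(BJ)/def2-SVP to PBE0-D3(BJ)/def2-SVP//B3LYP-D3(BJ)/def2-SVP, in electronic energy in the gas phase, raises the barrier, counted from the reactant at its lowest located minimum, by 7.8 kcal/mol. Then, going from B3LYP-D3(BJ)/def2-SVP to PBE0-D3(BJ)/def2-TZVP//B3LYP-D3(BJ)/def2-SVP, in electronic energy in the gas phase, raises the barrier, counted from the reactant at its lowest located minimum, by 13.2 kcal/mol. After that, going from B3LYP-D3(BJ)/def2-SVP to M06-2X/def2-TZVP//B3LYP-D3(BJ)/def2-SVP, in electronic energy in the gas phase, raises the barrier, counted from the reactant at its lowest located minimum, by 12.8 kcal/mol. Finally, going from B3LYP-D3(BJ)/def2-SVP to ωB97M-V/def2-TZVP//B3LYP-D3(BJ)/def2-SVP, in electronic energy in the gas phase, raises the barrier, counted from the reactant at its lowest located minimum, by 14.8 kcal/mol.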